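`C/[N:1]=[C:8](C)/[CH:9]=[C:5](/[N+](=O)[O-])[CH3:4]`

Today you need two bonds in front of you: H4-N1 has to form, and H4-C4 has to break. Here is the reaction as drawn: `C/[N:1]=[C:8](C)/[CH:9]=[C:5](/[N+](=O)[O-])[CH3:4]>>C[NH:1]/[C:8](C)=[CH:9]\[C:5]([N+](=O)[O-])=[CH2:4]`.

Read the left side with me. N1 carries a methyl group and stands in a double bond to C8. C8 carries a methyl group of its own and a single bond to C9. C9 stands in a double bond to C5, and C5 bears the nitro group and the methyl carbon C4. H4 is one of the three hydrogens on C4.

Now the right side. The former H4 sits on N1, and C4 has kept two hydrogens. The double bonds have moved as well: C8-N1 drops to a single bond, C9-C8 rises to a double bond, C5-C9 drops to a single bond and C4-C5 rises to a double bond. As drawn, from left to right, this step is a [1,5] sigmatropic shift of hydrogen from a methyl group, cis to the imine carbon and facing the lone pair of nitrogen, to the nitrogen of a 1-azadiene, giving a dienamine.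

All of that you can read from the drawing. The drawing leaves open how high the barrier is, where the transition state lies and what energy separates the two ends of the path. For those you need the calculation, and you need to know how to read it. The setting, unless another is named: electronic energy, B3LYP-D3(BJ)/def2-SVP, the gas phase, with a barrier measured from the minimum at the reactant end of the path. By bond order is meant the Wiberg bond order in the IAO basis. The path has a single stage.

Put your eye on H4 and its two neighbours, C4 and N1: 3% of the way along the stretch of the path in which the bonds change, the electronic energy at B3LYP-D3(BJ)/def2-SVP in the gas phase lies 8.4 kcal/mol above the minimum at the reactant end of the path; H4-N1 measures 1.98 Å (bond order 0.05), H4-C4 measures 1.10 Å (0.88).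

How high is the barrier? The calculation gives a 23.4 kcal/mol barrier above the minimum at the reactant end of the path, in electronic energy at B3LYP-D3(BJ)/def2-SVP in the gas phase, and beside it stands a 27.4 kcal/mol barrier above the minimum at the reactant end of the path, in electronic energy at ωB97M-V/def2-TZVP//B3LYP-D3(BJ)/def2-SVP in the gas phase.

Where does the transition state lie? 49% of the stretch of the path in which the bonds change lies before the transition state.

And is it early or late? Early or late is judged here by the bond orders: on average the two forming and breaking bonds have come 51% of their way at the transition state (early under 40%, late over 60%), which makes it central; the place on the way, in per cent of the stretch, is a second measure.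

Now go to that place on the path and look again at H4-C4 and H4-N1: 49% of the way along the stretch of the path in which the bonds change, the electronic energy at B3LYP-D3(BJ)/def2-SVP in the gas phase lies 23.4 kcal/mol above the minimum at the reactant end of the path; H4-N1 measures 1.32 Å (bond order 0.44), H4-C4 measures 1.38 Å (0.45).

From the point at 49% of that stretch the energy has 22.5 kcal/mol yet to fall to the minimum at the product end of the path. The calculation gives a 0.9 kcal/mol reaction energy between the minima at the two ends of the path, in electronic energy at B3LYP-D3(BJ)/def2-SVP in the gas phase.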